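Which bonds change in `c1csc([C:9]#[CH:5])c1.Cl[B:6](Cl)[Cl:1]>>Cl[B:6](Cl)/[C:9](c1cccs1)=[CH:5]\[Cl:1]`, and where does the barrier of this step stand within its class? The bonds to be made are C9-B6 and C5-Cl1, and the bond to be broken is B6-Cl1. The step drawn here, read from left to right, is a haloboration of an alkyne, boron and the halogen adding to one side over four centres. The alkyne `[CH:5]#[C:9]c1cccs1` is a thiophene carrying an ethynyl group. Its ring has five members, four carbons and one sulfur. The ethynyl group stands on a ring carbon bonded directly to sulfur. C9 is the inner alkyne carbon, bonded to that ring carbon, and C5 is the terminal alkyne carbon, which bears one hydrogen. The other reactant, `Cl[B:6](Cl)[Cl:1]`, is boron trichloride, a neutral molecule in which B6 bears three chlorines and no fourth substituent; Cl1 is the reacting chlorine among the three. C9-C5 drops from a triple bond to a double bond. In the product `[Cl:1]/[CH:5]=[C:9](\[B:6](Cl)Cl)c1cccs1`, C9 bears the dichloroboryl group and the thiophene ring, while C5 bears Cl1 and its hydrogen. On geometries from B3LYP-D3(BJ)/def2-SVP throughout: electronic energies in the gas phase, with barriers from the separated molecules. This step's barrier is 15.3 kcal/mol at B3LYP-D3(BJ)/def2-SVP and 19.2 kcal/mol at B3LYP-D3(BJ)/def2-TZVP: it moves by +3.9 kcal/mol. The median move among 87 steps of its class computed alike is +4.1 kcal/mol; the middle eight tenths reach from +2.8 kcal/mol to +5.2 kcal/mol: this step lies inside that span. The barrier at B3LYP-D3(BJ)/def2-TZVP of a next step computed alike is estimated by its barrier at B3LYP-D3(BJ)/def2-SVP with the class's median added, give or take 1.3 kcal/mol: the sum lay that near in eight of ten or more of the steps counted. By themselves this step's two barriers differ by 3.9 kcal/mol; after the median is added the sum, 19.4 kcal/mol, stands 0.2 kcal/mol away, within the allowance. This step belongs to the 87 steps counted.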